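`CC(=O)N(N)[CH:9](N)[OH:5]`

Student: How high is the barrier for this loss of dihydrogen, and what does each level of theory say about it?

Tutor: Begin with the bonds. C9-H9 breaks, O5-H5 breaks, and H5-H9 forms, while C9-O5 rises to a double bond. You can read all of this from the drawn reaction, `CC(=O)N(N)[CH:9](N)[OH:5]>>CC(=O)N(N)[C:9](N)=[O:5].[H][H]`. In the reactant `CC(=O)N(N)[CH:9](N)[OH:5]`, C9 carries H9, an amino group, the hydroxyl oxygen O5 and the nitrogen of the acetyl hydrazide part. H5 stands on O5. The two hydrogens that leave are thus held by neighbouring atoms, and they depart as `[H][H]`, leaving `CC(=O)N(N)[C:9](N)=[O:5]` with a carbonyl group at C9. At the saddle point the reacting atoms C9, H9, H5 and O5 form a ring of four atoms.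

The saddle point and the minima on both sides were optimised at B3LYP-D3(BJ)/def2-SVP; every other level named below is a single point on those structures. Two questions are open. How high is the climb to that four-membered arrangement? And what number does each level attach to it?

A convention comes before any energy: energies are given in electronic energy at B3LYP-D3(BJ)/def2-SVP in the gas phase, unless something else is named, and a barrier is counted from the minimum at the reactant end of the path.

For the step at the level of the geometries, the calculation finds a barrier in electronic energy above the minimum at the reactant end of the path at B3LYP-D3(BJ)/def2-SVP in the gas phase that comes to 55.6 kcal/mol. The products end of the path lies at a reaction energy of -12.4 kcal/mol in electronic energy between the minima at the two ends of the path at B3LYP-D3(BJ)/def2-SVP in the gas phase.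

The next level on the same structures yields a barrier in electronic energy above the minimum at the reactant end of the path at B3LYP/def2-SVP//B3LYP-D3(BJ)/def2-SVP in the gas phase that comes to 56.7 kcal/mol. Between these two, at B3LYP-D3(BJ)/def2-SVP, in electronic energy, the D3(BJ) dispersion term lowers the barrier, counted from the minimum at the reactant end of the path, by 1.1 kcal/mol.

Then come the two remaining levels. One of them yields a barrier in electronic energy above the minimum at the reactant end of the path at M06-2X/def2-TZVP//B3LYP-D3(BJ)/def2-SVP in the gas phase that comes to 64.1 kcal/mol. Set against the starting level, going from B3LYP-D3(BJ)/def2-SVP to M06-2X/def2-TZVP//B3LYP-D3(BJ)/def2-SVP, in electronic energy in the gas phase, raises the barrier, counted from the minimum at the reactant end of the path, by 8.5 kcal/mol. For the energy of the whole step this level has a reaction energy of -7.1 kcal/mol in electronic energy between the minima at the two ends of the path at M06-2X/def2-TZVP//B3LYP-D3(BJ)/def2-SVP in the gas phase.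

The remaining level returns a barrier in electronic energy above the minimum at the reactant end of the path at ωB97M-V/def2-TZVP//B3LYP-D3(BJ)/def2-SVP in the gas phase that comes to 61.8 kcal/mol. Its value for the step as a whole is a reaction energy of -7.4 kcal/mol in electronic energy between the minima at the two ends of the path at ωB97M-V/def2-TZVP//B3LYP-D3(BJ)/def2-SVP in the gas phase. Against the level of the geometries, going from B3LYP-D3(BJ)/def2-SVP to ωB97M-V/def2-TZVP//B3LYP-D3(BJ)/def2-SVP, in electronic energy in the gas phase, raises the barrier, counted from the minimum at the reactant end of the path, by 6.2 kcal/mol.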